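The bonds to be made and broken can be read off the drawing: `CC(=O)[C:10]([C:8](C)=[O:6])=[C:2]=[O:5].[CH:3]#[CH:9]>>CC(=O)[c:10]1[c:8](C)[o:6][cH:3][cH:9][c:2]1=[O:5]`. As drawn, from left to right, this step is a [4+2] cycloaddition of an alpha-oxoketene with an alkyne to a 4H-pyran-4-one. Two bonds have to be made, O6-C3 and C2-C9, and no atom is lost from either molecule. In the oxoketene, C2 is the central carbon of the ketene unit, double-bonded to O5 and to C10. C10 carries two acetyl groups. One of them takes part through its carbonyl, C8 double-bonded to O6, and C8 also bears a methyl group. The alkyne is acetylene: C3 and C9 are triple-bonded, with one hydrogen on each and nothing else. O6 bonds to C3 and C2 bonds to C9, which closes a six-membered ring of O6, C3, C9, C2, C10 and C8. O6-C8 drops to a single bond. C10-C2 drops to a single bond. C8-C10 rises to a double bond. C3-C9 goes from a triple bond to a double bond. Every barrier here is an electronic energy at B3LYP-D3(BJ)/def2-SVP; every barrier is taken from the separated molecules; no structure was relaxed in a solvent model: each such model acts on the gas-phase geometries as they are. This step has a barrier of 15.0 kcal/mol in the gas phase and one of 16.7 kcal/mol in a conductor-like polarizable continuum model of toluene; that makes a shift of +1.7 kcal/mol. With 277 steps of this class counted, the same change of medium shifts the barrier by +1.4 kcal/mol in the median, and by +0.8 kcal/mol to +1.8 kcal/mol in eight of ten; this step belongs to those counted and lies within that span. Where a further step of this class comes in, add 1.4 kcal/mol to its barrier in the gas phase to estimate the one in the conductor-like model of toluene; the margin on that is 0.6 kcal/mol (so far does the span reach from its median); the margin is as wide as the shift scatters in the class and says nothing of a model's accuracy. With this step's own numbers the rule reads 15.0 kcal/mol plus 1.4 kcal/mol, or 16.4 kcal/mol; the barrier computed in the conductor-like model of toluene is 16.7 kcal/mol; the two lie 0.3 kcal/mol apart, inside the margin; had nothing been added, 1.7 kcal/mol would lie between the two. This step's gas-phase barrier is better taken from ωB97M-V/def2-TZVP, which on the same geometries gives 22.5 kcal/mol.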